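The three-atom partner `[CH:3]#[N+:8][NH-:5]` is a chain of one carbon and two nitrogens. Its carbon end C3 bears one hydrogen, the middle atom N8 carries the formal positive charge, and the nitrogen end N5 bears one hydrogen and the formal negative charge. The alkene `C/[CH:9]=[CH:1]/[N+](=O)[O-]` has two unlike carbons: C1 bears the nitro group, C9 bears the methyl group, and the two substituents lie on opposite sides of the double bond.

The two ends of the chain can meet the two alkene carbons in two ways, and each way closes a ring of five atoms. In the nitro-bearing carbon at carbon path, C3-C1 forms and N5-C9 forms, which gives `C[C@H:9]1[NH:5][N:8]=[CH:3][C@@H:1]1[N+](=O)[O-]`. In the nitro-bearing carbon at nitrogen path, C3-C9 forms and N5-C1 forms, which gives `C[C@H:9]1[CH:3]=[N:8][NH:5][C@@H:1]1[N+](=O)[O-]`. In both products the alkene bond between C1 and C9 is drawn single, C3 and N8 are joined by a double bond where a triple bond was drawn, and the methyl and nitro groups sit on neighbouring ring carbons.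

From the structures alone, the forecaster reasoned that the carbon end of the chain should be its nucleophilic end. The forecaster argued that the nitro group should make the remote alkene carbon the electrophilic site, since negative charge would then build up next to the nitro group. The methyl group was expected to blunt this pull without overriding it. The forecaster judged that joining carbon end to methyl-bearing carbon would be the well-matched pairing, and that the rival pairing would set the nucleophilic carbon against the carbon that already carries the nitro group. The forecaster expected that the nitro-bearing carbon at nitrogen path would have the lower barrier by a clear margin.

A word on conventions comes before any energy: unless something else is named, an energy here is an electronic energy at ωB97M-V/def2-TZVP on geometries from B3LYP-D3(BJ)/def2-SVP in the gas phase, and a barrier is counted from the separated molecules. On the barriers, the blind forecast that the nitro-bearing carbon at nitrogen path would have the lower barrier does not hold: the barrier in electronic energy above the separated molecules at ωB97M-V/def2-TZVP//B3LYP-D3(BJ)/def2-SVP in the gas phase on the nitro-bearing carbon at nitrogen path, 4.6 kcal/mol, and that on the nitro-bearing carbon at carbon path, 3.7 kcal/mol, are about the same.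

The geometry of each saddle point comes next. In both, the reacting atoms form a ring of five atoms. The optimised structure has lengths of 2.37 Å for C3-C1 and 2.26 Å for N5-C9 at the transition state of the nitro-bearing carbon at carbon path. Its rival shows lengths of 2.20 Å for C3-C9 and 2.49 Å for N5-C1 at the transition state of the nitro-bearing carbon at nitrogen path. How far the new bonds have come is counted in bond orders: bond orders are Wiberg bond orders in the IAO basis, at B3LYP-D3(BJ)/def2-SVP. By this count, the mean share of their change in bond order that the two forming bonds have made at the transition state of the nitro-bearing carbon at nitrogen path, 25%, and that at the transition state of the nitro-bearing carbon at carbon path, 25%, are about the same. As for the place of the saddle points along the way, the transition state is early in both paths. The evenness with which the bonds change is a separate question, and here the synchronicity at the transition state of the nitro-bearing carbon at nitrogen path, 0.71, is smaller than that at the transition state of the nitro-bearing carbon at carbon path, 0.89.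

The product side is the next point of difference: the reaction energy in electronic energy between the separate, relaxed molecules of the two sides at ωB97M-V/def2-TZVP//B3LYP-D3(BJ)/def2-SVP in the gas phase on the nitro-bearing carbon at carbon path, -66.4 kcal/mol, is higher than that on the nitro-bearing carbon at nitrogen path, -70.6 kcal/mol. The geometry's own level gives a second look at the barriers, where the barrier in electronic energy above the separated molecules at B3LYP-D3(BJ)/def2-SVP in the gas phase on the nitro-bearing carbon at nitrogen path, 0.9 kcal/mol, and that on the nitro-bearing carbon at carbon path, 0.7 kcal/mol, are about the same.

Back at the common zero, the barrier in electronic energy above the separated molecules at ωB97M-V/def2-TZVP//B3LYP-D3(BJ)/def2-SVP in the gas phase of the nitro-bearing carbon at carbon path and that of the nitro-bearing carbon at nitrogen path lie 0.9 kcal/mol apart, which counts as about the same. In the calculation, the nitro-bearing carbon at carbon path and the nitro-bearing carbon at nitrogen path lie too close to name a winner.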